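Which bonds change when this ketene meets this alkyne, and how far does the barrier of such a step depend on the kind of calculation behind it?

Let us begin with the groups at the reacting atoms, which the drawing gives directly: `O=[C:3]=[CH2:2].COC[C:7]#[CH:5]>>COC[C:7]1=[CH:5][CH2:2][C:3]1=O`.

The step drawn here, read from left to right, is a [2+2] cycloaddition of a ketene with an alkyne to a cyclobutenone.

Take the ketene first, `O=[C:3]=[CH2:2]`. Its two carbons are joined by a double bond. C2 is a methylene end, bearing two hydrogens and nothing else. C3 is the central carbon, bearing a doubly bonded oxygen and no hydrogen. Neither carbon carries a substituent.

Now the alkyne, `COC[C:7]#[CH:5]`. C5 is the terminal carbon of the triple bond and bears one hydrogen. C7 is the internal carbon and bears no hydrogen. Its substituent is a methoxymethyl group, so a methylene stands directly on C7, and the ether oxygen stands on that methylene, two bonds away from C7. The methyl group on that oxygen completes the chain.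

The drawing also fixes which end pairs with which. Two bonds form. C2-C5 joins the methylene end of the ketene to the terminal alkyne carbon. C3-C7 joins the central ketene carbon to the internal alkyne carbon, the one with the substituent. C2-C3 drops to a single bond. C7-C5, a triple bond in the alkyne, is a double bond in the product.

What is new in the product, `COC[C:7]1=[CH:5][CH2:2][C:3]1=O`, is a four-membered carbon ring. It holds a ketone at C3, a ring methylene at C2, the hydrogen on C5 and the methoxymethyl group on C7.

Counted from the separated molecules: electronic energies, gas phase, geometries from B3LYP-D3(BJ)/def2-SVP throughout.

At B3LYP/def2-SVP this step's barrier is 28.3 kcal/mol, at B3LYP-D3(BJ)/def2-SVP 23.4 kcal/mol: a move by -4.9 kcal/mol.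

For that change the class's median is -6.1 kcal/mol over 33 steps computed alike; eight of ten lie between -8.1 kcal/mol and -4.7 kcal/mol; this step lies inside that span.

What to allow for on a next step of this class computed alike: 2.0 kcal/mol around the barrier at B3LYP/def2-SVP with the class's median added, as in eight of ten or more of these steps.

On this step itself 28.3 kcal/mol with the median added gives 22.2 kcal/mol, 1.2 kcal/mol from the 23.4 kcal/mol at B3LYP-D3(BJ)/def2-SVP: within that allowance; without the median added the miss is 4.9 kcal/mol; this step is itself among the 33 steps counted.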